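`[CH2:1]=[S+:2][O-:7].C/[CH:4]=[CH:9]\c1ccncc1`

Bonds to make here: C1-C4 and O7-C9, in `[CH2:1]=[S+:2][O-:7].C/[CH:4]=[CH:9]\c1ccncc1>>C[C@H:4]1[CH2:1][S:2][O:7][C@H:9]1c1ccncc1`. The step drawn here, read from left to right, is a 1,3-dipolar cycloaddition of a sulfine (a thiocarbonyl oxide) to an alkene.

Left side, two molecules. The sulfine is a three-atom chain: the methylene carbon C1 is double-bonded to S2, and S2 is singly bonded to O7. S2 carries the formal plus charge and O7 the formal minus. Its partner is an alkene with the double bond C4-C9. C4 carries a methyl group and one hydrogen; C9 carries one hydrogen and a pyridine ring, attached through the ring carbon opposite the ring nitrogen. The methyl group and the pyridine ring are drawn cis across the double bond.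

Right side, one neutral molecule with no formal charges: a saturated five-membered ring running C4, C1, S2, O7, C9 and back to C4. C1-C4 forms between the methylene carbon and the methyl-bearing carbon. O7-C9 forms between the oxygen and the pyridine-bearing carbon. Note to self: the drawing has no bond that is gone entirely. C1-S2 drops to a single bond, and C4-C9 drops to a single bond. C4 and C9 are both drawn as stereocentres, with the methyl group and the pyridine ring as their substituents outside the new ring.

A reaction energy is the difference between the separate, relaxed molecules of the two sides; all energies are electronic energies in the gas phase; the geometries come from B3LYP-D3(BJ)/def2-SVP and stay the same at both levels. From B3LYP/def2-SVP to B3LYP-D3(BJ)/def2-SVP this step's reaction energy goes from -37.2 kcal/mol to -44.6 kcal/mol; that is a shift of -7.4 kcal/mol. Among the 512 steps counted for this class, shifts run from -11.6 kcal/mol to -7.4 kcal/mol in eight cases of ten, with a median of -9.6 kcal/mol; among those counted, this step lies at the upper end of that span. For a further step of this class, the reaction energy at B3LYP-D3(BJ)/def2-SVP is estimated as the one at B3LYP/def2-SVP less 9.6 kcal/mol; 2.2 kcal/mol is the margin, that span's farthest reach from its median; the margin tells how well the one level can stand in for the other in this class, not how accurate either is. For this step the rule yields -37.2 kcal/mol less 9.6 kcal/mol, that is -46.8 kcal/mol, where B3LYP-D3(BJ)/def2-SVP gives -44.6 kcal/mol; the difference, 2.2 kcal/mol, is inside the margin. A basis as small as def2-SVP describes oxidised sulfur poorly. With the geometries unchanged, a better level, ωB97M-V/def2-TZVP, gives this step a reaction energy of -36.5 kcal/mol.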